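`COC(=O)[C:8]1=[CH:11][C@@H:3]2[C:7](=O)[O:9][C@H:5]1[C:6](c1ncco1)=[CH:1]2`

Let us start with the bicycle on the board. The ester group sits on C8, and C8 is bonded to C5, the carbon that holds the lactone oxygen O9. The oxazolyl group sits on C6, which is also bonded to C5. At the other bridgehead, C3 holds the lactone carbonyl carbon C7. As drawn, the step reads `COC(=O)[C:8]1=[CH:11][C@@H:3]2[C:7](=O)[O:9][C@H:5]1[C:6](c1ncco1)=[CH:1]2>>COC(=O)[c:8]1[cH:11][cH:3][cH:1][c:6](-c2ncco2)[cH:5]1.O=[C:7]=[O:9]`.

The step drawn here, read from left to right, is a retro-Diels-Alder loss of carbon dioxide from the bicyclic adduct of a 2-pyrone and an alkyne.

We can see that C3-C7 and C5-O9 break, and that C1, C3, C5, C6, C8 and C11 end up in a benzene ring. From the structures one would expect an easier loss than that of a simple alkene, since the departing fragment would be carbon dioxide. The forecaster reasoned that relief of the bicyclic skeleton should help as well. It expected the developing benzene ring to stabilise the saddle point. The forecaster thought that the ester and oxazolyl groups should lower the barrier slightly by delocalizing the developing ring density. For the overall energy, one would expect the substituted benzene, free carbon dioxide and the release of the bicycle to make the step strongly downhill.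

Before any number, we fix the convention: barriers are counted from the reactant at its lowest located minimum; unless something else is named they are given in electronic energy, in the gas phase, at ωB97M-V/def2-TZVP//B3LYP-D3(BJ)/def2-SVP. For the step itself the calculation gives a 20.1 kcal/mol barrier in electronic energy above the reactant at its lowest located minimum at ωB97M-V/def2-TZVP//B3LYP-D3(BJ)/def2-SVP in the gas phase.

The blind forecast of 27.0 kcal/mol for the barrier in electronic energy above the reactant at its lowest located minimum at ωB97M-V/def2-TZVP//B3LYP-D3(BJ)/def2-SVP in the gas phase lies 6.9 kcal/mol over the calculated value.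

Let us keep the same saddle point and change the kind of energy. Zero-point energy comes first, and we write up an 18.2 kcal/mol barrier in electronic energy with zero-point energy above the reactant at its lowest located minimum at ωB97M-V/def2-TZVP//B3LYP-D3(BJ)/def2-SVP in the gas phase. For enthalpy we have an 18.4 kcal/mol barrier in enthalpy above the reactant at its lowest located minimum at ωB97M-V/def2-TZVP//B3LYP-D3(BJ)/def2-SVP in the gas phase. Free energy brings us to an 18.0 kcal/mol barrier in free energy (harmonic, 1 atm) above the reactant at its lowest located minimum at ωB97M-V/def2-TZVP//B3LYP-D3(BJ)/def2-SVP in the gas phase. The low modes come next, with an 18.0 kcal/mol barrier in free energy (low modes after Grimme, 1 atm) above the reactant at its lowest located minimum at ωB97M-V/def2-TZVP//B3LYP-D3(BJ)/def2-SVP in the gas phase. A standard state names the reference for each species: a pressure for a gas, a molar concentration for a dissolved species. For the molar reference we have an 18.0 kcal/mol barrier in free energy (harmonic, 1 M) above the reactant at its lowest located minimum at ωB97M-V/def2-TZVP//B3LYP-D3(BJ)/def2-SVP in the gas phase, and beside it an 18.0 kcal/mol barrier in free energy (low modes after Grimme, 1 M) above the reactant at its lowest located minimum at ωB97M-V/def2-TZVP//B3LYP-D3(BJ)/def2-SVP in the gas phase.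

Now we hold the geometries and change the method. The barrier in electronic energy above the reactant at its lowest located minimum in the gas phase, always with the saddle point and the minima on both sides as optimised at B3LYP-D3(BJ)/def2-SVP, comes to 15.7 kcal/mol at B3LYP-D3(BJ)/def2-SVP, 15.1 kcal/mol at B3LYP/6-31G(d), 18.1 kcal/mol at PBE0-D3(BJ)/def2-TZVP and 20.1 kcal/mol at ωB97M-V/def2-TZVP. Going from B3LYP-D3(BJ)/def2-SVP to B3LYP/6-31G(d)//B3LYP-D3(BJ)/def2-SVP, in electronic energy in the gas phase, moves the barrier, counted from the reactant at its lowest located minimum, by 0.6 kcal/mol, which counts as about the same. Going from B3LYP-D3(BJ)/def2-SVP to PBE0-D3(BJ)/def2-TZVP//B3LYP-D3(BJ)/def2-SVP, in electronic energy in the gas phase, raises the barrier, counted from the reactant at its lowest located minimum, by 2.4 kcal/mol.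

Continuum solvent comes last. Going from the gas phase to a conductor-like polarizable continuum model of acetonitrile at B3LYP-D3(BJ)/def2-SVP, in electronic energy, moves the barrier, counted from the reactant at its lowest located minimum, by 0.2 kcal/mol, which counts as about the same. Going from the gas phase to the SMD (solvation model based on density) continuum model of acetonitrile at B3LYP-D3(BJ)/def2-SVP, in electronic energy, moves the barrier, counted from the reactant at its lowest located minimum, by 0.3 kcal/mol, which counts as about the same. Going from the gas phase to a conductor-like polarizable continuum model of toluene at B3LYP-D3(BJ)/def2-SVP, in electronic energy, moves the barrier, counted from the reactant at its lowest located minimum, by 0.1 kcal/mol, which counts as about the same. Going from the gas phase to the SMD (solvation model based on density) continuum model of toluene at B3LYP-D3(BJ)/def2-SVP, in electronic energy, moves the barrier, counted from the reactant at its lowest located minimum, by 0.1 kcal/mol, which counts as about the same.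

Where does the step lead? The path ends with a -48.0 kcal/mol reaction energy in electronic energy between the minima at the two ends of the path at ωB97M-V/def2-TZVP//B3LYP-D3(BJ)/def2-SVP in the gas phase. The geometry's own method reports a -52.5 kcal/mol reaction energy in electronic energy between the minima at the two ends of the path at B3LYP-D3(BJ)/def2-SVP in the gas phase. The separated products show a -43.9 kcal/mol reaction energy in electronic energy between the separate, relaxed molecules of the two sides at ωB97M-V/def2-TZVP//B3LYP-D3(BJ)/def2-SVP in the gas phase.

The blind forecast of -43.0 kcal/mol for the reaction energy in electronic energy between the separate, relaxed molecules of the two sides at ωB97M-V/def2-TZVP//B3LYP-D3(BJ)/def2-SVP in the gas phase lies 0.9 kcal/mol over the calculated value and counts as a hit.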